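Looking at `CCC[C:8]1=[CH:4][CH2:2][O:5][C:9](=O)[CH2:3]1`, the forecaster thought at once of a ring that would come apart in a single six-centred event. The drawn structures say what has to happen. The reactant is a six-membered lactone with a propyl group on C8. The products are the diene `[CH2:2]=[CH:4][C:8](=[CH2:3])CCC` and carbon dioxide, `O=[C:9]=[O:5]`. C3-C9 breaks and C2-O5 breaks. C3-C8 rises to a double bond, C4-C2 rises to a double bond, O5-C9 rises to a double bond, and C8-C4 drops to a single bond.

Now the forecaster's reasoning, kept short for later. The forecaster reasoned that the carbon-oxygen bond should stretch the more readily of the two, since it is polar and allylic to the ring alkene. It thought that the ester oxygen would be ready to become part of carbon dioxide. The forecaster pictured the carbon-carbon bond next to the carbonyl group as the reluctant one, and it expected that bond to be less extended while the other was on its way. The distances it committed to were stretched values for both bonds. For the barrier, the forecaster argued that losing a very stable small molecule should make the climb cheaper than in an all-carbon ring opening of the same kind. The propyl group was expected to help only slightly, since the forecaster judged that C8 is not an end of either breaking bond. With both bonds stretched and neither gone, the forecaster concluded that the transition state should lie about midway.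

On to the calculation, geometry to begin with. The starting ring has a C3-C9 distance of 1.52 Å at the reactant end of the path and a C2-O5 distance of 1.43 Å. At the optimised saddle point, which carries a single imaginary frequency of 478i cm-1, I note a C3-C9 distance of 1.74 Å at the transition state. For this carbon-carbon bond, the forecast of 2.35 Å for C3-C9 was 0.61 Å too long. The other breaking bond comes out with a C2-O5 distance of 2.22 Å. The forecast of 2.05 Å for C2-O5 was 0.17 Å too short.

What does the motion along the imaginary mode look like? In it, C3-C9 makes up 53% of the stretching of the two breaking bonds in the imaginary mode, and C2-O5 makes up 47% of the stretching of the two breaking bonds in the imaginary mode.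

Next question: how much bonding remains at the saddle point. A convention to remember: charges are IAO charges and bond orders are Wiberg bond orders in the IAO basis, at B3LYP-D3(BJ)/def2-SVP. For the two breaking bonds, the bond order of C2-O5 at the transition state, 0.27, is smaller than that of C3-C9, 0.64. The bonds that change order in the carbon skeleton stand as C3-C8 with a bond order of 1.25 at the transition state, C4-C2 with a bond order of 1.54 and C8-C4 with a bond order of 1.37. On the carbon dioxide side there is O5-C9 with a bond order of 1.51. Oxygen is the atom whose charge I want on file: a charge of -0.33 e on O5 at the reactant end of the path, then a charge of -0.44 e on O5 at the transition state. For C2 the pair is a charge of -0.05 e on C2 at the reactant end of the path and a charge of -0.10 e on C2 at the transition state.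

Expressed as progress, C3-C9 has covered 33% of the way to its product bond order, whereas C2-O5 has covered 72% of the way to its product bond order. As for the sequence, along the path C2-O5 changes before C3-C9, and along the path the bonds change in one stage. The averaged figure: on average the two breaking bonds stand at 52% of their change in bond order at the transition state. Regarding where the saddle point sits on the way from ring to fragments, the blind forecast that the transition state would be central holds: the saddle point is central.

Energies come now, and they need a convention: unless something else is named, an energy here is an electronic energy at ωB97M-V/def2-TZVP on geometries from B3LYP-D3(BJ)/def2-SVP in the gas phase, and a barrier is counted from the reactant at its lowest located minimum. The balance between ring and fragments is a reaction energy in electronic energy between the separate, relaxed molecules of the two sides at ωB97M-V/def2-TZVP//B3LYP-D3(BJ)/def2-SVP in the gas phase that comes to 2.8 kcal/mol. The continuum models were also tried. In the acetonitrile case, going from the gas phase to the SMD (solvation model based on density) continuum model of acetonitrile at B3LYP-D3(BJ)/def2-SVP, in electronic energy, lowers the barrier, counted from the reactant at its lowest located minimum, by 2.2 kcal/mol. In the toluene case, going from the gas phase to the SMD (solvation model based on density) continuum model of toluene at B3LYP-D3(BJ)/def2-SVP, in electronic energy, moves the barrier, counted from the reactant at its lowest located minimum, by 0.7 kcal/mol, which counts as about the same. The functionals are worth noting side by side: with the saddle point and the minima on both sides kept as optimised at B3LYP-D3(BJ)/def2-SVP, the barrier in electronic energy above the reactant at its lowest located minimum in the gas phase comes to 37.2 kcal/mol at B3LYP-D3(BJ)/def2-SVP, 34.4 kcal/mol at B3LYP-D3(BJ)/def2-TZVP, 40.3 kcal/mol at PBE0-D3(BJ)/def2-TZVP, 41.7 kcal/mol at ωB97X-D/def2-TZVP and 42.5 kcal/mol at ωB97M-V/def2-TZVP. Against that closing value, the blind forecast of 38.0 kcal/mol for the barrier in electronic energy above the reactant at its lowest located minimum at ωB97M-V/def2-TZVP//B3LYP-D3(BJ)/def2-SVP in the gas phase was 4.5 kcal/mol too low.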